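How high is the barrier when this four-membered ring ketone opens, and how far does that barrier differ from one surrounding to another?

Start from the drawing, `O=[C:7]1[CH:9]=[CH:2][C@H:8]1Oc1ccccc1>>O=[C:7]=[CH:9]/[CH:2]=[CH:8]\Oc1ccccc1`, and look at what sits on the atoms that take part. C8 is a ring carbon that carries a phenoxy group and one hydrogen, and it is a stereocentre. Its neighbour C7 is the carbonyl carbon, which places the phenoxy group right next to the ketone group. On the other side of C7 lies C9, and C9 is double-bonded to C2; each of these two alkene carbons carries one hydrogen and no other group. C2 is bonded to C8, so the ring holds four carbons: C7, C9, C2 and C8.

Now turn to the right-hand side. The product is an open chain of the same four carbons, in the order C7, C9, C2, C8. C7 stands at one end of that chain, double-bonded to oxygen and also double-bonded to C9, so the carbonyl has become a ketene unit. C8 stands at the other end, with the phenoxy group still on it.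

Reading the two sides against each other gives the bond changes. C7-C8 breaks, and that is the one connection lost. C7-C9 rises to a double bond. C2-C8 rises to a double bond. C9-C2 drops to a single bond. Each bond of the product joins atoms already bonded in the ring, and the benzene ring is untouched. C8 is an alkene carbon in the product, and the double bond there is drawn with C9 and the phenoxy oxygen cis to each other. All four changes belong to one step, from the closed ring to the open chain.

No structure was relaxed in a solvent: each number there rests on single points at the gas-phase geometries and is set against the gas phase; energies are electronic, at B3LYP-D3(BJ)/def2-SVP, the barrier counted from the minimum at the reactant end of the path; 0.5 kcal/mol or less counts as about the same. The calculation gives this ring opening a barrier of 32.2 kcal/mol in the gas phase. In acetonitrile the conductor-like model raises the barrier by 1.0 kcal/mol and SMD raises it by 1.5 kcal/mol. In toluene the conductor-like model raises the barrier by 0.5 kcal/mol and SMD raises it by 1.1 kcal/mol: the first counts as about the same as in the gas phase. Acetonitrile and toluene leave the barrier about where the other does, 0.5 kcal/mol apart, both in the conductor-like model. Charges are IAO charges.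

The labelled atoms are C7, the carbonyl carbon, C9 and C2, the alkene carbons of the ring, and C8, the ring carbon bearing the phenoxy group; at them C7-C8 breaks, C7-C9 rises to a double bond, C2-C8 rises to a double bond and C9-C2 drops to a single bond. At the transition state the labelled atoms bear about as much charge, signs aside, as at the reactant end of the path. Take 100 steps computed alike whose labelled atoms bear about as much charge, signs aside, at the transition state: acetonitrile in the conductor-like model lowers the barrier in 51 of them, leaves it about the same in 33 and raises it in 16; this step is among the 16 with the higher barrier; in SMD acetonitrile raises this step's barrier.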